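`CC(=O)[C:7]#[N+:2][O-:4].CC(=O)[C:6]#[CH:3]`

The ring of atoms in which the bonds change has five members, C7, N2, O4, C3 and C6, drawn from the two molecules of this reaction: `CC(=O)[C:7]#[N+:2][O-:4].CC(=O)[C:6]#[CH:3]>>CC(=O)[c:7]1[n:2][o:4][cH:3][c:6]1C(C)=O`. One molecule is a nitrile oxide, a chain of three atoms in which C7 is triple-bonded to N2, and N2, with a formal positive charge, is bonded to O4, which has a formal negative charge. An acetyl group stands on C7, its carbonyl carbon attached directly to this end of the chain. The other molecule is a terminal alkyne with a triple bond between C6 and C3. C3 carries a hydrogen, and C6 carries a second acetyl group, again attached through its carbonyl carbon. At one end of the chain C7-C6 forms, and at the other end O4-C3 forms. What is new in the product is a closed, uncharged ring of five atoms, drawn with double bonds at C7-N2 and C6-C3. In that ring, C7 now bears C6 as well as N2, and C3 bears O4 beside its hydrogen.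

This reaction's class has a card (the numbers of one class's reactions, counted together), which rests on 47 reactions of our own computing; each is, as drawn, a 1,3-dipolar cycloaddition of a nitrile oxide to an alkyne; all of them pair a nitrile oxide with a terminal alkyne; for each the path counted is the one that bonds the substituted carbon of the alkyne to the carbon end of the dipole. All energies here are electronic, at ωB97M-V/def2-TZVP//B3LYP-D3(BJ)/def2-SVP in the gas phase, and a barrier is measured from the separated molecules. 14.2 kcal/mol is the card's median barrier, and 10.7 kcal/mol to 16.7 kcal/mol holds eight of ten of its barriers. With each member left out in turn, the median of the others misses its barrier by 1.9 kcal/mol on the mean and comes within two kcal/mol for 66% of them. The card's estimate for this reaction, made without it, comes to 14.4 kcal/mol. The barrier that the calculation finds for this reaction is 9.7 kcal/mol. Among the card's barriers this one lies under the lower end of the span that holds eight of ten. By 4.7 kcal/mol the estimate is too high: a miss larger than the card's mean error, 1.9 kcal/mol. At the saddle point, the card has C7-C6 between 2.20 Å and 2.29 Å in eight of ten reactions and estimates 2.25 Å; calculated: 2.24 Å; the card has O4-C3 between 2.26 Å and 2.39 Å in eight of ten reactions and estimates 2.32 Å; calculated: 2.39 Å.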